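The bonds to break in `C[C@:5]12[C@H](C(N)=O)C[C@H:8]([N:9]=[N:4]1)[N:6]=[N:7]2>>C[C:5]1=[N:4][N:9]=[CH:8]C[C@H]1C(N)=O.[N:6]#[N:7]` are C5-N7 and N6-C8, and no bond is made between atoms that start unbonded. As drawn, from left to right, this step is a retro-Diels-Alder loss of dinitrogen from the bicyclic adduct of an azine and an alkene. The reactant, `C[C@:5]12[N:7]=[N:6][C@H:8](C[C@H]1C(N)=O)[N:9]=[N:4]2`, is a bicycle with C5 and C8 as its bridgeheads, joined by three bridges of two atoms each. One bridge runs from C5 through N4 and N9 to C8. A second runs from C5 through N7 and N6 to C8. The third is carbon only: a ring carbon bearing the amide group is bonded to C5, and a methylene carbon is bonded to C8. Any two of these bridges close a six-membered ring. The bridge of N7 and N6 departs as `[N:6]#[N:7]`, and the other two bridges remain as the six-membered ring of `C[C:5]1=[N:4][N:9]=[CH:8]C[C@H]1C(N)=O`. Each bridgehead gives up one nitrogen neighbour and keeps the other: C5 stays bonded to N4, and C8 stays bonded to N9. Within the remaining ring, C5-N4 rises to a double bond, C8-N9 rises to a double bond, and N9-N4 drops to a single bond. N7-N6 is drawn as a double bond in the reactant and as the triple bond of dinitrogen on the product side. No hydrogen moves anywhere in the step.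

The two carbons that lose a nitrogen neighbour carry different groups. C5 has no hydrogen: its four bonds go to the methyl group, the ring carbon bearing the amide group, N4 and N7. C8 carries one hydrogen, and its other bonds go to the methylene carbon, N9 and N6. The amide group, whose nitrogen carries two hydrogens, therefore stands next to C5, on the neighbouring ring carbon, and its own bonds are unchanged in the step. That neighbouring carbon is a stereocentre on both sides of the reaction, whereas C5 and C8 are stereocentres in the reactant alone. In the product, C5 keeps its methyl group and C8 keeps its hydrogen. The departing unit is thus held at one end by N7 on the methyl-bearing C5, and at the other end by N6 on the hydrogen-bearing C8.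

Energies are electronic, at B3LYP-D3(BJ)/def2-SVP in the gas phase, counted from the minimum at the reactant end of the path; how far a bond has come means the share made of its change in Wiberg bond order between the path's two ends. The step has a barrier of 9.2 kcal/mol and a reaction energy of -35.6 kcal/mol. The saddle point has C5-N7 at 1.83 Å (bond order 0.54) and N6-C8 at 1.80 Å (bond order 0.57). On the mean the two breaking bonds have come 42% of their way at the saddle point; the 376 steps of its class computed alike show a median of 39%, eight of ten between 36% and 42%: this step lies at the upper edge of that span, within a point of its end. These steps split at their median reaction energy, -35.3 kcal/mol: the more downhill half has its saddle points at a median of 38%, the other half at 39%: within a point of each other: in this class the two halves do not part; this step is of the more downhill half. Three classes computed alike, in the order of their median reaction energies, each with that median and with the median of how far the bonds have come at its saddle points: this step's own class, 376 steps: -35.3 kcal/mol, 39%; 185 steps of the kind a 4 pi electrocyclic ring closure of a pentadienyl cation: -20.9 kcal/mol, 29%; 495 steps of the kind a cheletropic loss of sulfur dioxide from a 3-sulfolene to a diene: +1.0 kcal/mol, 54%. A next step of this step's class has 3 points to allow for around the class's median: eight of ten or more of its steps keep within that. At the more reliable ωB97M-V/def2-TZVP the median reaction energy for the cheletropic loss of sulfur dioxide from a 3-sulfolene to a diene would be about +14 kcal/mol in place of +1.0 kcal/mol.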